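Which bonds, by their atom labels, have to be made and broken in `CC(=O)[N-:7][N+:4](C)=[CH2:9].CC(=O)O[CH:6]=[CH2:8]>>CC(=O)O[C@H:6]1[CH2:9][N:4](C)[N:7](C(C)=O)[CH2:8]1`? As drawn, from left to right, this step is a 1,3-dipolar cycloaddition of an azomethine imine to an alkene. You make two new bonds, C9-C6 and N7-C8. And what breaks? As drawn, no pair of bonded atoms comes apart: C9-N4 drops to a single bond, and C6-C8 drops to a single bond. Now the molecules. What stands on the left? You have `[CH2:9]=[N+:4](C)[N-:7]C(C)=O`, an open chain with the reacting atoms C9, N4 and N7. C9 is a methylene end, double-bonded to N4; N4 bears a methyl group and a formal positive charge; N7 bears an acetyl group and a formal negative charge. Its partner is `[CH2:8]=[CH:6]OC(C)=O`, vinyl acetate, with C8 as a methylene end, double-bonded to C6. C6 bears one hydrogen and the acetoxy group, joined through its oxygen. And on the right? You find one neutral molecule, `CC(=O)O[C@H:6]1[CH2:9][N:4](C)[N:7](C(C)=O)[CH2:8]1`, with a saturated five-membered ring that runs C6, C9, N4, N7, C8 and back to C6. The formal charges on N4 and N7 are gone there, and C6 is drawn as a stereocentre. Both levels are run on one set of geometries, from B3LYP-D3(BJ)/def2-SVP; reaction energies are differences between the separate, relaxed molecules of the two sides; electronic energies in the gas phase are used throughout. This step's reaction energy reads -48.3 kcal/mol at B3LYP-D3(BJ)/def2-SVP and -50.6 kcal/mol at ωB97M-V/def2-TZVP; that is a shift of -2.3 kcal/mol. In this class, with 238 steps counted, the median shift is -1.9 kcal/mol and eight of ten fall between -2.9 kcal/mol and -0.7 kcal/mol; among those counted, this step lies inside that span. As to a further step of the class, take 1.9 kcal/mol off the value at B3LYP-D3(BJ)/def2-SVP, and the result estimates that step's reaction energy at ωB97M-V/def2-TZVP; 1.2 kcal/mol is the margin, that span's farthest reach from its median; the margin tells how well the one level can stand in for the other in this class, not how accurate either is. Applied to this step, the rule turns -48.3 kcal/mol into -50.2 kcal/mol (less 1.9 kcal/mol), against -50.6 kcal/mol at ωB97M-V/def2-TZVP; the two values lie 0.4 kcal/mol apart, inside the margin.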